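In `[CH3:3][OH:7].c1ccc(/[N:4]=[CH:1]/c2ccncc2)cc1>>[CH2:3]=[O:7].c1ccc([NH:4][CH2:1]c2ccncc2)cc1` two bonds have to be made, H3-C1 and H7-N4, and two have to be broken, H3-C3 and O7-H7. Both hydrogens start on the alcohol `[CH3:3][OH:7]`: H3 is one of the three hydrogens on its carbon C3, and H7 is the single hydrogen on its oxygen O7. Both end on the imine `[CH:1](=[N:4]\c1ccccc1)/c1ccncc1`. H3 goes to C1, the imine carbon, which carries one hydrogen of its own and a six-membered ring of five carbons and one nitrogen, joined at the position para to that ring nitrogen. H7 goes to N4, the imine nitrogen, which carries a phenyl ring. Read across the arrow, the hydrogen on carbon passes to carbon and the hydrogen on oxygen passes to nitrogen.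

What remains on each side can be read from the drawing. With H3 and H7 gone, C3-O7 rises to a double bond, and the alcohol has become the aldehyde `[CH2:3]=[O:7]`, whose carbon keeps the two remaining hydrogens. C1-N4 drops to a single bond, and the imine has become the secondary amine `c1ccc([NH:4][CH2:1]c2ccncc2)cc1`, with two hydrogens on C1 and one on N4. The phenyl ring and the ring that holds the further nitrogen stand unchanged on both sides of the arrow, and no bond at that ring nitrogen changes. None of the four species as drawn bears a formal charge. Six atoms take part in the bond changes: C3, O7, H3, H7, C1 and N4. How high is the saddle point of this transfer of two hydrogens?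

Each number in a solvent rests on single points at the gas-phase geometries, in electronic energy at B3LYP-D3(BJ)/def2-SVP, and is set against the gas phase; the barrier is counted from the complex of the two partners; up to 0.5 kcal/mol counts as about the same. The calculation finds a barrier of 33.8 kcal/mol in the gas phase for the transfer of H3 and H7. In acetonitrile the conductor-like model lowers the barrier by 0.6 kcal/mol and SMD lowers it by 0.8 kcal/mol. In toluene the conductor-like model lowers the barrier by 0.3 kcal/mol and SMD lowers it by 0.2 kcal/mol: both count as about the same as in the gas phase. In the conductor-like model the barrier comes out about the same in acetonitrile and in toluene: 0.3 kcal/mol apart. Charges are IAO charges. The named atoms as drawn are C3 and O7 of the alcohol, C1 and N4 of the imine, and the hydrogens H3 and H7; at them H3-C1 and H7-N4 form, H3-C3 and O7-H7 break, C3-O7 rises to a double bond and C1-N4 drops to a single bond. The named atoms bear 0.25 e less charge, whatever its sign, at the transition state than at the reactant end of the path. Take 100 steps computed alike whose named atoms bear over 0.10 e less charge, signs aside, at the transition state: acetonitrile in the conductor-like model lowers the barrier in 31 of them, leaves it about the same in 35 and raises it in 34; this step is among the 31 with the lower barrier; in SMD acetonitrile lowers this step's barrier.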